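The first structure is `CC(N)(N)CC=O`, or, with labels on the atoms that take part, `C[C:6]([NH2:10])([NH2:2])[CH2:7][CH:11]=[O:5]`. Reading it from the left: C6 is a carbon with four substituents, namely a methyl group, the amino group N10 (one of its hydrogens is Ha), the amino group N2 and the methylene C7. C7 is bonded to the aldehyde carbon C11, and C11 bears H11 and a double bond to O5. So this is an aldehyde with two amino groups on one carbon, and one methylene stands between that carbon and the carbonyl carbon.

In step 1 N2-C11 forms and C7-C11 and C6-N2 break. In plain words, the amino group N2 is on C6 in the reactant and on C11 in the products, and the carbon skeleton is cut between the methylene and the aldehyde carbon. The atoms C6, N2, C11 and C7 are the reacting atoms, and at the saddle point they form a ring of four atoms. Between reactant and product C6-C7 rises to a double bond.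

How far has each of these bonds come at the saddle point? The measures used here need a word: charges are IAO charges and bond orders are Wiberg bond orders in the IAO basis, at B3LYP-D3(BJ)/def2-SVP on the data set's geometries. The geometry at that point has lengths of 1.60 Å for N2-C11 and 1.62 Å for C7-C11 and 2.06 Å for C6-N2 at the saddle point of step 1. The calculation finds a bond order of 0.75 for N2-C11, a bond order of 0.81 for C7-C11 and a bond order of 0.38 for C6-N2. For the bond that turns into the alkene, it gives a bond order of 1.06 for C6-C7.

The product side is two molecules, `C=C(C)N` and `NC=O`. With labels they are `C[C:6]([NH2:10])=[CH2:7]` and `[CH:11](=[O:5])[NH2:2]`. The one is an enamine: C6 has its methyl group, N10 with Ha, and a double bond to C7, which is now a terminal methylene. The other is formamide: C11 has H11, the double bond to O5 and the amino group N2. Where the reactant has an aldehyde, the products have an amide, and where it has a carbon with two amino groups, they have an alkene carbon with one.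

The labels are carried from one step into the next, so that an atom has one label throughout. Where a molecule has several like atoms, which of them gets the label is our convention, no finding.

What can these two molecules do with each other? In step 2 C11-C7 and O5-Ha form and N10-Ha breaks. The methylene end C7 of the enamine is bonded to the carbonyl carbon C11 in the product, and Ha, on N10 in the reactant, is on O5 in the product. Six atoms take part, C11, C7, C6, N10, Ha and O5, and at the saddle point they form a ring of six atoms. The drawn structures show three bonds changing their order as well: C7-C6 drops to a single bond, C6-N10 rises to a double bond, and C11-O5 drops to a single bond.

Which of the bonds in that ring has come how far? The saddle point shows lengths of 1.88 Å for C11-C7 and 1.38 Å for O5-Ha and 1.16 Å for N10-Ha at the saddle point of step 2. For the bonds that form or break the optimised structure has a bond order of 0.59 for C11-C7, a bond order of 0.30 for O5-Ha and a bond order of 0.59 for N10-Ha. Around the remainder of the ring it has a bond order of 1.24 for C7-C6, a bond order of 1.53 for C6-N10 and a bond order of 1.28 for C11-O5.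

The product is one molecule, `[H]/N=C(\C)CC(N)O`, with labels `[H]/[N:10]=[C:6](\C)[CH2:7][CH:11]([OH:5])[NH2:2]`. C11 is now a carbon with four single bonds: to H11, to the hydroxyl oxygen O5 that bears Ha, to the amino group N2 and to C7. C6 has its methyl group, C7 and a double bond to N10, an imine whose nitrogen bears one hydrogen.

In step 3 C6-H11 and N10-Ha form and C11-H11 and O5-Ha break. Set the two sides next to each other: in the reactant H11 is on C11 and Ha on O5; in the product the former H11 is on C6 and Ha on N10. The reacting atoms C11, H11, C6, N10, Ha and O5 form a ring of six atoms at the saddle point. Between the two sides C6-N10 drops to a single bond and C11-O5 rises to a double bond. In effect the imine is reduced to an amine and the carbon with the hydroxyl group is oxidised to an amide carbon, within one molecule. How far has each of the four bonds to hydrogen come at this saddle point, and how are the charges spread over the ring?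

The product is `CC(N)CC(N)=O`, with labels `C[CH:6]([NH2:10])[CH2:7][C:11](=[O:5])[NH2:2]`. C6 bears the methyl group, the former H11, the amino group N10 with Ha, and C7. C11 is the carbon of a primary amide, with a double bond to O5 and the amino group N2.

From the first structure to the last, by the labels: N2-C11 and C6-H11 are there at the end and were not at the start; C6-N2 and C11-H11 were there at the start and are not at the end; O5-Ha forms and breaks again on the way; C7-C11 and N10-Ha break and form again on the way.

How high does the profile of this chain of steps stand, and where is its top?

All energies here are electronic energies, without zero-point or thermal corrections, at B3LYP-D3/TZVP in the gas phase; a barrier counts from the side before its step, each molecule optimised on its own. The RGD1 data set reports no path followed from any of these saddle points at a DFT level: it tied each to its reaction by a trained classifier; the energies, at B3LYP-D3/TZVP, are the set's; the bond orders and charges, at B3LYP-D3(BJ)/def2-SVP on its geometries, are ours. The data set lists step 3 in the opposite direction: there the side told here as the reactant is listed as the product, and the barrier told here is counted from the data set's own energies of the saddle point and of that side.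

Each step is an entry of its own in the data set; we have joined them: one entry's product side is the next entry's reactant side, and its energies in the two entries agree within 0.05 kcal/mol. Whether a molecule would take this road, the numbers do not say. The profile in kcal/mol, heights counted from the starting molecule: step 1, a barrier of 41.0 to a saddle point at 41.0, products at -1.4; step 2, a barrier of 26.1 to a saddle point at 24.7, product at 1.6; step 3, a barrier of 45.8 to a saddle point at 47.4, product at -23.9.

The calculation offers two yardsticks here: the largest barrier is step 3's, 45.8 kcal/mol; the largest rise, 48.8 kcal/mol, runs from the products of step 1 to step 3's saddle point; both end at that saddle point: judged by electronic energy, no step of this chain is called the slowest. As for the top, the saddle point of step 3, 47.4 kcal/mol above the starting molecule, is the highest point of this chain. For the final product, this chain ends 23.9 kcal/mol below the starting molecule. For the third step, the saddle point of step 3 lies 47.4 kcal/mol above the starting molecule: the product of step 2 lies 1.6 kcal/mol above the starting molecule, and step 3's barrier of 45.8 kcal/mol comes on top of that. Over the chain, the largest rise from a point of this chain to a later saddle point is 48.8 kcal/mol, from the products of step 1 to the saddle point of step 3. For the imine `[H]/N=C(\C)CC(N)O`, from the product of step 2 the way back is lower than the way on: 23.1 kcal/mol back over step 2's saddle point, 45.8 kcal/mol on over step 3's.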